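What happens to the bonds when this ring gives up carbon dioxide: `C[c:9]1[n:2][n:4](-c2cccc(-c3ccncc3)c2)[c:5](=O)[o:1]1>>C[C:9]#[N+:2][N-:4]c1cccc(-c2ccncc2)c1.O=[C:5]=[O:1]`?

Let us start with what the drawing itself shows. The reactant has a ring of five atoms. C9 carries a methyl group and is bonded to O1 and N2. N4 sits next to N2 and carries a phenyl ring, and that phenyl ring bears a pyridine ring at its meta position. C5 lies between N4 and O1 and carries the oxygen of the carbonyl group. Reading across to the right side of the reaction, two bonds must break: C9-O1 and N4-C5. One fragment is carbon dioxide, made of C5, O1 and the carbonyl oxygen. In the other fragment C9 is triply bonded to N2, with a formal positive charge on N2 and a formal negative charge on N4.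

As drawn, from left to right, this step is a loss of carbon dioxide from a 1,3,4-oxadiazol-2(3H)-one to a nitrile imine.

Now to what one would expect from the structures. The forecaster expected the ring to come apart through one transition state, in a single stage. The forecaster reasoned that the lone pair on N4 would make N4-C5 short and strong. It reasoned that C9-O1 was the weaker of the two. It expected C9-O1 to lengthen first and N4-C5 to lag behind. The forecaster judged that the products would lie above the reactant in energy, and that this would make the transition state late. It also guessed a figure for the barrier.

Follow the path with me, from the reactant end onward. For the energies that come next, barriers are counted from the minimum at the reactant end of the path; unless something else is named they are given in electronic energy, in the gas phase, at B3LYP-D3(BJ)/def2-SVP. For the state of each bond, by bond order is meant the Wiberg bond order in the IAO basis, by charge the IAO charge. As for the shape of the path, the blind forecast that the path would run in one stage holds: the path has a single stage.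

Start with the two bonds C9-O1 and N4-C5: at 2% of the stretch of the path in which the bonds change the electronic energy at B3LYP-D3(BJ)/def2-SVP in the gas phase is 8.9 kcal/mol above the minimum at the reactant end of the path, with C9-O1 at 1.48 Å (bond order 0.97), N4-C5 at 1.41 Å (1.07).

Where does the transition state lie? The transition state comes at 55% of the stretch of the path in which the bonds change. The climb to that point comes out as a 53.8 kcal/mol barrier in electronic energy above the minimum at the reactant end of the path at B3LYP-D3(BJ)/def2-SVP in the gas phase. Beside it stands a 59.2 kcal/mol barrier in electronic energy above the minimum at the reactant end of the path at ωB97M-V/def2-TZVP//B3LYP-D3(BJ)/def2-SVP in the gas phase.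

Now the height. The blind forecast of 40.0 kcal/mol for the barrier in electronic energy above the minimum at the reactant end of the path at B3LYP-D3(BJ)/def2-SVP in the gas phase lies 13.8 kcal/mol under the calculated value. The blind forecast that the transition state would be late holds: judged by how far the bond changes have come, the transition state is late. At the transition state, C9-O1 is further along than N4-C5.

Turn next to the sequence of the two bonds. The blind forecast that C9-O1 would change before N4-C5 along the path has the numbers leaning its way: they put C9-O1 ahead, though not by enough on every measure for a firm call. C9-O1 is half changed at 30% of the stretch of the path in which the bonds change, and N4-C5 is half changed at 52% of that stretch.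

Now look at C9-O1 and N4-C5 once more: at 75% of the stretch of the path in which the bonds change the electronic energy at B3LYP-D3(BJ)/def2-SVP in the gas phase is 50.7 kcal/mol above the minimum at the reactant end of the path, with C9-O1 at 2.53 Å (bond order 0.04), N4-C5 at 1.99 Å (0.30).

The point at 75% of that stretch is not the path's end: its energy stands 12.9 kcal/mol above the minimum at the product end of the path. The step has a reaction energy in electronic energy between the minima at the two ends of the path at B3LYP-D3(BJ)/def2-SVP in the gas phase that comes to 37.8 kcal/mol.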